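`COC[CH2:1][OH:7].C[C:8](C(F)(F)F)=[O:5]`

I look at the groups on the reacting atoms. C1 carries O7, H1, a second hydrogen and a methoxymethyl group. O7 carries H7. C8 carries a methyl group and a trifluoromethyl group, and it is double-bonded to O5. The drawing in full is `COC[CH2:1][OH:7].C[C:8](C(F)(F)F)=[O:5]>>COC[CH:1]=[O:7].C[C@H:8](C(F)(F)F)[OH:5]`. As drawn, from left to right, this step is an uncatalysed transfer of two hydrogens from an alcohol to a carbonyl group. The H1-C1 bond breaks and the H1-C8 bond forms. The O7-H7 bond breaks and the H7-O5 bond forms. C1-O7 rises to a double bond. C8-O5 drops to a single bond.

What height should I picture? The forecaster reasoned that both hydrogens would be in flight at once with no metal or base to mediate. It thought that such a transfer should be costly in itself. It expected the trifluoromethyl group to make C8 an eager hydride acceptor. The forecaster thought that the methoxymethyl group would do little to help at C1. It concluded that the barrier should lie clearly below that of a plain alcohol and alkyl ketone.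

Now the far end of the step. The forecaster reasoned that turning a primary alcohol into an aldehyde and a ketone into an alcohol should normally be slightly uphill. It thought that the trifluoromethyl group would make this ketone unusually easy to reduce. It concluded that this second effect should dominate and leave the step downhill.

I need a footing for the numbers. Barriers are counted from the separated molecules; unless something else is named they are given in electronic energy, in the gas phase, at ωB97M-V/def2-TZVP//B3LYP-D3(BJ)/def2-SVP. The calculation finds a 30.1 kcal/mol barrier in electronic energy above the separated molecules at ωB97M-V/def2-TZVP//B3LYP-D3(BJ)/def2-SVP in the gas phase. The blind forecast of 33.0 kcal/mol for the barrier in electronic energy above the separated molecules at ωB97M-V/def2-TZVP//B3LYP-D3(BJ)/def2-SVP in the gas phase came out 2.9 kcal/mol too high.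

Now I go through the kinds of energy. With zero-point energy included, I have a 27.0 kcal/mol barrier in electronic energy with zero-point energy above the separated molecules at ωB97M-V/def2-TZVP//B3LYP-D3(BJ)/def2-SVP in the gas phase. The enthalpy of activation is the heat content of the saddle point minus that of the starting molecules, with vibrational and thermal energy counted in. For enthalpy I write down a 26.3 kcal/mol barrier in enthalpy above the separated molecules at ωB97M-V/def2-TZVP//B3LYP-D3(BJ)/def2-SVP in the gas phase. Next the calculation reports a 40.0 kcal/mol barrier in free energy (harmonic, 1 atm) above the separated molecules at ωB97M-V/def2-TZVP//B3LYP-D3(BJ)/def2-SVP in the gas phase. With the low modes after Grimme I get a 40.6 kcal/mol barrier in free energy (low modes after Grimme, 1 atm) above the separated molecules at ωB97M-V/def2-TZVP//B3LYP-D3(BJ)/def2-SVP in the gas phase. At the other standard state I get a 38.8 kcal/mol barrier in free energy (low modes after Grimme, 1 M) above the separated molecules at ωB97M-V/def2-TZVP//B3LYP-D3(BJ)/def2-SVP in the gas phase.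

From where do I count? The two partners also form a complex at the reactant end of the path. Counted from that complex, I find a 32.8 kcal/mol barrier in electronic energy above the complex of the two partners at ωB97M-V/def2-TZVP//B3LYP-D3(BJ)/def2-SVP in the gas phase. In free energy with the low modes after Grimme, the same zero brings a 30.7 kcal/mol barrier in free energy (low modes after Grimme, 1 atm) above the complex of the two partners at ωB97M-V/def2-TZVP//B3LYP-D3(BJ)/def2-SVP in the gas phase.

Where does the step lead? I find a reaction energy in electronic energy between the separate, relaxed molecules of the two sides at ωB97M-V/def2-TZVP//B3LYP-D3(BJ)/def2-SVP in the gas phase that comes to -1.1 kcal/mol. The blind forecast of -6.0 kcal/mol for the reaction energy in electronic energy between the separate, relaxed molecules of the two sides at ωB97M-V/def2-TZVP//B3LYP-D3(BJ)/def2-SVP in the gas phase came out 4.9 kcal/mol too low. I also note a reaction energy in electronic energy between the minima at the two ends of the path at ωB97M-V/def2-TZVP//B3LYP-D3(BJ)/def2-SVP in the gas phase that comes to -7.0 kcal/mol. I close with a reaction energy in electronic energy between the minima at the two ends of the path at B3LYP-D3(BJ)/def2-SVP in the gas phase that comes to -6.8 kcal/mol.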